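Every bond stays in place across this step, and the drawing at the end is the drawing at the start. You have `CC(C)n1cnnc1-c1cccc(NC(=O)c2cc3ccc[c:6]([NH:2][C:5](C)=[O:4])c3[nH:3]2)n1`, molecule A, and `Cn1c2c([n:11]c1[C:8]([NH:7][c:10]1cccc(-c3ccc4c(c3)OCCO4)c1C#N)=[O:9])CNCC2`, molecule B, in front of you. In each the step is a rotation around the bond from carbon to nitrogen in an N-aryl amide. In each drawing the axis joins a carbonyl carbon to a nitrogen carrying a hydrogen and an aromatic ring carbon: C5-N2 with O4, H2 and C6 in the one, C8-N7 with O9, H7 and C10 in the other. Behind the energies and structures stands OrbMol v2 (a neural network potential). Now look at the neighbours, where the drawings part ways. C5 carries a methyl group, and C6 belongs to the benzene ring of an indole, whose ring nitrogen holds H3. That indole carries a further amide on its pyrrole ring, leading to a pyridine and a triazole with an isopropyl group. C8 is bonded to an imidazole carbon next to N11, and C10 belongs to a benzene ring with a cyano group on the neighbouring carbon. That ring also bears a benzodioxane, while the imidazole is fused to a saturated ring holding a nitrogen.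

Begin with the indole amide. What trades places as the axis turns? C6 and H2 of molecule A trade places: C6 is on the side of O4 before the turn, H2 after the turn. N2-C6 of molecule A turns as well on the way. And the axis itself? Before the turn C5-N2 of molecule A is 1.36 Å, at the saddle point 1.45 Å, after the turn 1.37 Å. What becomes of the contact from the indole hydrogen to the carbonyl oxygen? At the transition state H3···O4 of molecule A comes to 3.2 Å; it is 1.8 Å before the turn and 3.3 Å after the turn. Gas-phase electronic energy is meant, measured from the starting form. You pay a climb of 21.8 kcal/mol to the saddle point for molecule A. Each barrier comes from one starting conformer only. The second minimum of molecule A sits 5.5 kcal/mol above the first. The potential mimics ωB97M-V in def2-TZVPD.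

Turn now to the imidazole amide, where H7 sits on N7 and N11 is the ring nitrogen beside the carbon bearing C8. Who holds the oxygen side? The side of O9 of molecule B is held by C10 before the turn and by H7 after the turn. N7-C10 of molecule B turns as well on the way. And the axis? C8-N7 of molecule B is 1.37 Å before the turn, 1.44 Å in the transition structure and 1.37 Å after the turn. What about the contact from the amide hydrogen to the ring nitrogen? The contact H7···N11 of molecule B moves from 2.2 Å through 2.9 Å in the transition structure to 3.9 Å. Here you cross a 16.7 kcal/mol barrier for molecule B. The end of molecule B lies 8.4 kcal/mol above the start. A single transition state was located per molecule, and others may exist. Which barrier sits lower? Molecule B passes over a barrier 5.1 kcal/mol lower than that of molecule A. Set the drawings side by side, with the methyl group and indole in view on the left and the imidazole and cyano ring on the right. These are different molecules, so a gap in barrier need not come from the axis alone.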